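`[F:5][C:4][Cl:3].CC(C)C[SiH3:6]`

Begin with what sits on the reacting atoms. On one side stands C4, a carbon that bears two halogens, F5 and Cl3, and no hydrogen. On the other stands Si6, a silicon that bears an isobutyl group and three hydrogens, one of them named H6. The isobutyl group joins Si6 through its methylene end, and its branch point lies on the next carbon. The reaction as drawn is `[F:5][C:4][Cl:3].CC(C)C[SiH3:6]>>CC(C)C[SiH2:6][C@@H:4]([F:5])[Cl:3]`. The step drawn here, read from left to right, is an insertion of a singlet carbene into the Si-H bond of a hydrosilane. Read across the arrow, C4 ends up bonded to F5, Cl3, Si6 and the former H6, four different neighbours, while Si6 keeps the isobutyl group and two hydrogens. Two bonds form, C4-Si6 and C4-H6, and one breaks, Si6-H6. H6 therefore changes its partner from silicon to carbon, and C4 is the one atom that receives both new bonds.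

The setting, unless another is named: electronic energy, B3LYP-D3(BJ)/def2-SVP, the gas phase, with a barrier measured from the complex of the two partners. By bond order is meant the Wiberg bond order in the IAO basis, by charge the IAO charge. The drawing leaves open where along the path the transition state lies, how far the three bonds have changed there, and what barrier the step has. The path has a single stage.

Where does the transition state lie on the stretch in which C4-Si6, C4-H6 and Si6-H6 change? In the calculation, the transition state comes at 63% of the stretch of the path in which the bonds change. The atoms to watch there are C4, Si6 and H6. Along the computed path, once 63% of the stretch of the path in which the bonds change lies behind, the electronic energy at B3LYP-D3(BJ)/def2-SVP in the gas phase has come to 6.5 kcal/mol above the complex of the two partners; C4-Si6 measures 2.20 Å (bond order 0.42), C4-H6 measures 1.79 Å (0.31), Si6-H6 measures 1.56 Å (0.62). How far have C4-Si6, C4-H6 and Si6-H6 come at the transition state? The three forming and breaking bonds have made 38% of their change in bond order at the transition state, on average: by that measure (under 40% early, over 60% late) it is early; where it lies on the way, in per cent of the stretch, is another measure. What barrier stands in the way of H6 passing from Si6 to C4? The calculation gives a barrier of 6.5 kcal/mol in electronic energy above the complex of the two partners at B3LYP-D3(BJ)/def2-SVP in the gas phase, and beside it stands a barrier of 7.3 kcal/mol in electronic energy above the complex of the two partners at ωB97M-V/def2-TZVP//B3LYP-D3(BJ)/def2-SVP in the gas phase.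

The bonds to look at now are C4-Si6, C4-H6 and Si6-H6. Then once 100% of the stretch of the path in which the bonds change lies behind, the electronic energy at B3LYP-D3(BJ)/def2-SVP in the gas phase has come to 29.7 kcal/mol below the complex of the two partners; C4-Si6 measures 1.97 Å (bond order 0.79), C4-H6 measures 1.12 Å (0.91), Si6-H6 measures 2.06 Å (0.04). From the point at 100% of that stretch the energy has 38.4 kcal/mol yet to fall to the minimum at the product end of the path. The step has a reaction energy that comes to -68.1 kcal/mol in electronic energy between the minima at the two ends of the path at B3LYP-D3(BJ)/def2-SVP in the gas phase.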